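A: How much does the barrier of a single reaction step depend on the level of theory?

B: Let us take one step and begin with its drawing: `COC(=O)[N:3]=[N+:4]=[N-:7].Clc1cccc([C:5]#[CH:8])c1>>COC(=O)[n:3]1[n:4][n:7][cH:8][c:5]1-c1cccc(Cl)c1`. On the azide, N3 carries a methoxycarbonyl group and is bonded to N4, which is in turn bonded to the terminal N7. On the alkyne, C5 carries a phenyl ring with a chlorine meta to the alkyne, and C8 carries a hydrogen. Two bonds form, N3-C5 and N7-C8. The methoxycarbonyl group remains on N3 in the product, and the chlorophenyl ring remains on C5. Three nitrogens and two carbons now make up a five-membered ring.

The step drawn here, read from left to right, is a 1,3-dipolar cycloaddition of an azide to an alkyne.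

The saddle point and the minima on both sides were optimised at B3LYP-D3(BJ)/def2-SVP, and every other level here is a single point on those geometries. What does each of the other levels do to the barrier? Which way does each shift go, and by how much?

For the numbers, unless something else is named, barriers are counted from the separated molecules and given in electronic energy, in the gas phase, at B3LYP-D3(BJ)/def2-SVP. Two of the other levels share a functional and differ in basis set, so we take them as a pair. From B3LYP-D3(BJ)/def2-SVP to M06-2X/6-31G(d)//B3LYP-D3(BJ)/def2-SVP the barrier, counted from the separated molecules, rises by 6.2 kcal/mol; both barriers are in electronic energy in the gas phase. With the second basis set of that pair, from B3LYP-D3(BJ)/def2-SVP to M06-2X/6-311+G(d,p)//B3LYP-D3(BJ)/def2-SVP the barrier, counted from the separated molecules, rises by 8.4 kcal/mol; both barriers are in electronic energy in the gas phase. A different functional comes next. From B3LYP-D3(BJ)/def2-SVP to ωB97X-D/def2-SVP//B3LYP-D3(BJ)/def2-SVP the barrier, counted from the separated molecules, rises by 5.3 kcal/mol; both barriers are in electronic energy in the gas phase.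

Now for the barriers themselves, in the same order. The level of the geometry starts us off with a barrier that comes to 12.9 kcal/mol in electronic energy above the separated molecules at B3LYP-D3(BJ)/def2-SVP in the gas phase. The first single point yields a barrier that comes to 19.1 kcal/mol in electronic energy above the separated molecules at M06-2X/6-31G(d)//B3LYP-D3(BJ)/def2-SVP in the gas phase. The second brings a barrier that comes to 21.3 kcal/mol in electronic energy above the separated molecules at M06-2X/6-311+G(d,p)//B3LYP-D3(BJ)/def2-SVP in the gas phase. The third yields a barrier that comes to 18.2 kcal/mol in electronic energy above the separated molecules at ωB97X-D/def2-SVP//B3LYP-D3(BJ)/def2-SVP in the gas phase.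

What about the two ends of the step, the separate reactants and the product? The level of the geometry assigns a reaction energy of -64.0 kcal/mol in electronic energy between the separate, relaxed molecules of the two sides at B3LYP-D3(BJ)/def2-SVP in the gas phase. The first single point assigns a reaction energy of -68.5 kcal/mol in electronic energy between the separate, relaxed molecules of the two sides at M06-2X/6-31G(d)//B3LYP-D3(BJ)/def2-SVP in the gas phase. The second assigns a reaction energy of -62.2 kcal/mol in electronic energy between the separate, relaxed molecules of the two sides at M06-2X/6-311+G(d,p)//B3LYP-D3(BJ)/def2-SVP in the gas phase. The third assigns a reaction energy of -69.8 kcal/mol in electronic energy between the separate, relaxed molecules of the two sides at ωB97X-D/def2-SVP//B3LYP-D3(BJ)/def2-SVP in the gas phase.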